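Look at the two reactions as drawn before you think about any energy. The nitro member is `C/[N+:7]([CH2-:9])=[CH:3]/C#N.C/[CH:6]=[CH:2]/[N+](=O)[O-]>>C[N:7]1[CH2:9][C@@H:6](C)[C@H:2]([N+](=O)[O-])[C@@H:3]1C#N`, the cyano member is `C/[N+:7]([CH2-:9])=[CH:3]/C#N.C/[CH:6]=[CH:2]/C#N>>C[N:7]1[CH2:9][C@H:6](C)[C@@H:2](C#N)[C@H:3]1C#N`. The dipole `C/[N+:7]([CH2-:9])=[CH:3]/C#N` is the same in both: N7 carries a methyl group, C9 is a bare methylene end, and C3 bears a cyano group. The alkene has a methyl group on C6 in both members. What is changed? Only the group on C2, and C2 is itself a reacting atom. C3-C2 forms, C9-C6 forms, and a five-membered ring with one nitrogen results.

What would you say from the structures alone? The forecaster reasoned that the dipole donates into the alkene, and that the barrier should depend on how strongly the group on C2 pulls electron density out of the double bond. It reasoned that the nitro group would pull harder than the cyano group. The forecaster thought that the dipole's own cyano group would widen the difference between the two alkenes. The nitro member was therefore expected to have the lower barrier.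

A word on conventions: barriers are counted from the separated molecules; unless something else is named they are given in electronic energy, in the gas phase, at ωB97M-V/def2-TZVP//B3LYP-D3(BJ)/def2-SVP. On the order of the two members, the blind forecast that the nitro member would have the lower barrier holds: the barrier in electronic energy above the separated molecules at ωB97M-V/def2-TZVP//B3LYP-D3(BJ)/def2-SVP in the gas phase for the nitro member, 2.7 kcal/mol, is lower than that for the cyano member, 5.2 kcal/mol. The blind forecast of 4.0 kcal/mol for the gap by which the nitro member would lie below the other, both barriers taken in electronic energy above the separated molecules at ωB97M-V/def2-TZVP//B3LYP-D3(BJ)/def2-SVP in the gas phase, came out 1.5 kcal/mol too large, which counts as a hit. Put from one member to the other, the barrier in electronic energy above the separated molecules at ωB97M-V/def2-TZVP//B3LYP-D3(BJ)/def2-SVP in the gas phase of the nitro member lies 2.5 kcal/mol below that of the cyano member.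

Now turn to the two transition states, both of exo shape. You need one definition for this: by bond order is meant the Wiberg bond order in the IAO basis, by charge the IAO charge, at B3LYP-D3(BJ)/def2-SVP. Where along the path do they sit? In the optimised structures the transition state is early in both members. How do the two new bonds and the other reacting atoms compare? The calculation finds that the two members are about the same in the share of its change in bond order that C3-C2 has made, the share of its change in bond order that C9-C6 has made, the charge on C3, the charge on C9 and the charge on C6, all at the transition state. That leaves C2, the atom that bears the changed group. There the charge on C2 at the transition state of the nitro member, -0.15 e, is more positive than that at the transition state of the cyano member, -0.23 e.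

Where does each step end? For the ring products, the reaction energy in electronic energy between the separate, relaxed molecules of the two sides at ωB97M-V/def2-TZVP//B3LYP-D3(BJ)/def2-SVP in the gas phase for the cyano member, -59.3 kcal/mol, is higher than that for the nitro member, -60.9 kcal/mol.

One more look, this time with the energies that belong to the geometries themselves: the barrier in electronic energy above the separated molecules at B3LYP-D3(BJ)/def2-SVP in the gas phase for the cyano member, 0.6 kcal/mol, is higher than that for the nitro member, -2.3 kcal/mol.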